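`O=[C:7]=[N:6]/[C:4](O)=[CH:5]/O`

Four atoms carry everything here: C4, C5, N6, C7. At the saddle point they form the ring of reacting atoms. I start from the open chain, `O=[C:7]=[N:6]/[C:4](O)=[CH:5]/O`. C7 is the carbon of the isocyanate group, and it hangs on N6. N6 is bound to C4, which bears a hydroxyl group. C4 is double-bonded to C5, and C5 bears the other hydroxyl group and one hydrogen.

Now the product, `O=[C:7]1[N:6]=[C:4](O)[C@H:5]1O`. C7 is joined to C5, so the chain has closed on itself. I go through the bonds one by one. C5-C7 forms. C4-C5 drops to a single bond. C4-N6 rises to a double bond. N6-C7 drops to a single bond. The carbonyl oxygen stays on C7. Both hydroxyl groups stay where they were. C5 now carries four different neighbours and becomes a stereocentre. That is the whole step: `O=[C:7]=[N:6]/[C:4](O)=[CH:5]/O>>O=[C:7]1[N:6]=[C:4](O)[C@H:5]1O`.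

I commit to that reading and move on to the energy. How high is the barrier? And how much does that number move when the level of theory changes while the structures stay as they are? I need a convention before any figure: the level is B3LYP-D3(BJ)/def2-SVP in the gas phase and the energies are given in electronic energy, unless something else is named; a barrier is counted from the minimum at the reactant end of the path. The saddle point and the minima on both sides were optimised there, and every other level is a single point on those structures.

For the closure the calculation gives a barrier of 34.0 kcal/mol in electronic energy above the minimum at the reactant end of the path at B3LYP-D3(BJ)/def2-SVP in the gas phase. That is my reference. What does the dispersion term do to it? Here at B3LYP-D3(BJ)/def2-SVP, in electronic energy, the D3(BJ) dispersion term moves the barrier, counted from the minimum at the reactant end of the path, by 0.2 kcal/mol, which counts as about the same.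

Now all the levels side by side, one functional after another: on the geometries optimised at B3LYP-D3(BJ)/def2-SVP, the saddle point's and those of the minima on both sides, the barrier in electronic energy above the minimum at the reactant end of the path in the gas phase comes to 34.2 kcal/mol at B3LYP/def2-SVP, 33.1 kcal/mol at M06-2X/def2-TZVP, 29.9 kcal/mol at ωB97M-V/def2-TZVP and 34.0 kcal/mol at B3LYP-D3(BJ)/def2-SVP.

Next question. Where does the ring land against the open chain? At the geometry's own level the calculation gives a reaction energy of 14.9 kcal/mol in electronic energy between the minima at the two ends of the path at B3LYP-D3(BJ)/def2-SVP in the gas phase. With the dispersion term left out I find a reaction energy of 14.9 kcal/mol in electronic energy between the minima at the two ends of the path at B3LYP/def2-SVP//B3LYP-D3(BJ)/def2-SVP in the gas phase. The next functional gives a reaction energy of 10.8 kcal/mol in electronic energy between the minima at the two ends of the path at M06-2X/def2-TZVP//B3LYP-D3(BJ)/def2-SVP in the gas phase. The last one gives a reaction energy of 6.7 kcal/mol in electronic energy between the minima at the two ends of the path at ωB97M-V/def2-TZVP//B3LYP-D3(BJ)/def2-SVP in the gas phase.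

Back to the barrier, now as shifts against my reference, in the same order of levels. As the calculation has it, going from B3LYP-D3(BJ)/def2-SVP to M06-2X/def2-TZVP//B3LYP-D3(BJ)/def2-SVP, in electronic energy in the gas phase, moves the barrier, counted from the minimum at the reactant end of the path, by 0.8 kcal/mol, which counts as about the same. And for the final level, going from B3LYP-D3(BJ)/def2-SVP to ωB97M-V/def2-TZVP//B3LYP-D3(BJ)/def2-SVP, in electronic energy in the gas phase, lowers the barrier, counted from the minimum at the reactant end of the path, by 4.1 kcal/mol.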